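Look at the two molecules before anything else. The larger one is `C[C:9](=[O:3])/[C:5](N)=[C:2](/C)[NH2:8]`. What sits on the reacting atoms? C9 is a carbonyl carbon: it carries a methyl group and the double bond to O3. Next to it comes C5, which bears an amino group and is joined by a double bond to C2. C2 in turn carries a methyl group and the amino nitrogen N8. The other molecule is `[H][H]`, nothing but Ha and Hb.

Now compare with the product, `C/[C:9]([OH:3])=[C:5](\N)[CH:2](C)[NH2:8]`. Which bonds must change? Ha-Hb breaks. C2-Hb forms, and O3-Ha forms. C9-O3 drops to a single bond, C5-C9 rises to a double bond, and C2-C5 drops to a single bond. So the two hydrogen atoms go to the two ends of a chain of four atoms, O3, C9, C5 and C2, and the double bond moves to the middle of it. How many atoms take part at the saddle point? Count them: Hb, C2, C5, C9, O3, Ha, a ring of six reacting atoms.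

You now need an energy, and an energy needs a convention. In what follows, energies are given in electronic energy at B3LYP-D3(BJ)/def2-SVP in the gas phase, unless something else is named, and a barrier is counted from the separated molecules. The saddle point and the minima on both sides of it were optimised at that level, and each other level is a single point on those structures.

How high is the climb at the geometry's own level? The calculation gives a barrier in electronic energy above the separated molecules at B3LYP-D3(BJ)/def2-SVP in the gas phase that comes to 37.3 kcal/mol. What does the number become when the dispersion term is left off? The calculation then gives a barrier in electronic energy above the separated molecules at B3LYP/def2-SVP//B3LYP-D3(BJ)/def2-SVP in the gas phase that comes to 40.8 kcal/mol. Said for the term itself, at B3LYP-D3(BJ)/def2-SVP, in electronic energy, the D3(BJ) dispersion term lowers the barrier, counted from the separated molecules, by 3.5 kcal/mol.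

Next, go to the two levels with the triple-zeta basis set. What does the first of them give? Here the calculation finds a barrier in electronic energy above the separated molecules at M06-2X/def2-TZVP//B3LYP-D3(BJ)/def2-SVP in the gas phase that comes to 41.2 kcal/mol. Against the geometry's own level, in electronic energy in the gas phase, the change from B3LYP-D3(BJ)/def2-SVP to M06-2X/def2-TZVP//B3LYP-D3(BJ)/def2-SVP raises the barrier, counted from the separated molecules, by 4.0 kcal/mol.

And the remaining level? For it the calculation gives a barrier in electronic energy above the separated molecules at ωB97M-V/def2-TZVP//B3LYP-D3(BJ)/def2-SVP in the gas phase that comes to 40.6 kcal/mol. Set against the starting number once again, in electronic energy in the gas phase, the change from B3LYP-D3(BJ)/def2-SVP to ωB97M-V/def2-TZVP//B3LYP-D3(BJ)/def2-SVP raises the barrier, counted from the separated molecules, by 3.4 kcal/mol.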